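The bonds to be made and broken can be read from the drawing of the step: `C[C:4]#[N+:1][N-:9][C:3](c1ccc(Cl)cc1)=[CH2:8]>>C[C:4]1=[N:1][N:9]=[C:3](c2ccc(Cl)cc2)[CH2:8]1`. One bond forms, C4-C8, and the drawing marks none as broken. The new bond joins the two ends of the open chain C4, N1, N9, C3, C8. C4 carries the methyl group and is triply bonded to N1. C8 is the methylene end, doubly bonded to C3. C3 also carries the chlorophenyl group and the link to N9.

The drawn bonds inside that chain shift as well. C3-C8 drops to a single bond. N9-C3 rises to a double bond. C4-N1 stands as a triple bond on the left and as a double bond on the right. In the reactant N1 bears a formal positive charge and N9 a formal negative one; the product as drawn has no formal charges. The product is drawn with a five-membered ring that holds two neighbouring nitrogen atoms. C8 keeps its two hydrogens and is bonded to both C3 and C4 on the right. The methyl group and the chlorophenyl group stand outside the ring.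

The step drawn here, read from left to right, is a 1,5-electrocyclisation of an N-vinyl nitrile imine.

For the numbers that come, the bond orders are of Wiberg's kind, in the IAO basis and the charges are IAO charges. Likewise, unless something else is named, an energy here is an electronic energy at B3LYP-D3(BJ)/def2-SVP in the gas phase, and a barrier is counted from the minimum at the reactant end of the path. Along the path the bonds change in one stage.

Take C4 and C8: how far apart are they, and at what energy, at a point on the reactant side of the transition state? 23% into the stretch of the path in which the bonds change, the electronic energy at B3LYP-D3(BJ)/def2-SVP in the gas phase stands at 16.8 kcal/mol above the minimum at the reactant end of the path; C4-C8 is 2.46 Å long (bond order 0.27).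

Where does the transition state lie? The transition state comes at 28% of the stretch of the path in which the bonds change.

How high does it stand? The calculation finds a 17.0 kcal/mol barrier in electronic energy above the minimum at the reactant end of the path at B3LYP-D3(BJ)/def2-SVP in the gas phase. Beside it stands a 14.0 kcal/mol barrier in electronic energy above the minimum at the reactant end of the path at ωB97M-V/def2-TZVP//B3LYP-D3(BJ)/def2-SVP in the gas phase.

How far has the bond change come at that saddle point, judged as early or late? Judged by how far the bond change has come at the transition state, 25% (under 40% early, over 60% late), the transition state is early; the per cent of the stretch says where it lies on the way, which is another measure.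

Where does C4-C8 reach the midpoint of its own change? C4-C8 is half changed at 47% of the stretch of the path in which the bonds change.

And C4-C8 close to the far end of the stretch: how long is it, and what is its bond order? 98% into the stretch of the path in which the bonds change, the electronic energy at B3LYP-D3(BJ)/def2-SVP in the gas phase stands at 26.0 kcal/mol below the minimum at the reactant end of the path; C4-C8 is 1.66 Å long (bond order 0.96). At 98% of that stretch the path is not yet at its end: the energy there lies 15.4 kcal/mol above the minimum at the product end of the path. The step carries a reaction energy of -41.4 kcal/mol in electronic energy between the minima at the two ends of the path at B3LYP-D3(BJ)/def2-SVP in the gas phase. B3LYP-D3(BJ)/def2-SVP puts this step's reaction energy too high: on the same geometries ωB97M-V/def2-TZVP gives -51.8 kcal/mol.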